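We start with the reactant side as drawn.

`C[C@@H]([OH:6])[CH2:4][CH2:9][OH:2]>>C[C@H]1[O:6][C@@H:4]1[CH3:9].[OH2:2]`

What we have is a butane chain carrying two hydroxyl groups, a secondary one beside the methyl end and a primary one on the terminal methylene. On the product side stand a dimethyl-substituted three-membered ether ring and a water molecule. C9-H4, O6-C4 and O2-H6 form; C4-H4, O6-H6 and C9-O2 break. In the calculation, where the path ends, the product molecules lie side by side in one complex.

The IAO charges on the named atoms, at B3LYP-D3(BJ)/def2-SVP, in e, each at the reactant end of the path, at the transition state and at the product end: H4 0.13, 0.19, 0.14; C4 -0.25, -0.12, 0.08; O6 -0.56, -0.62, -0.41; H6 0.33, 0.33, 0.33; O2 -0.52, -0.68, -0.70; C9 -0.03, -0.14, -0.40.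

O2 is the oxygen of the primary hydroxyl group, the one that leaves with the water molecule, and among the named atoms O2 has become more negative by 0.16 e on the way to the transition state, more than any other. C4 is the ring carbon to be, the methylene between the carbinol carbon and C9, and the largest shift toward positive charge among the named atoms on the way to the transition state is C4's: 0.13 e.

Bond by bond, the Wiberg order (IAO basis, at B3LYP-D3(BJ)/def2-SVP) at the reactant end of the path, the transition state, the product end: C9-H4 0.00, 0.40, 0.96; O6-C4 0.03, 0.24, 0.91; O2-H6 0.07, 0.66, 0.81; C4-H4 0.95, 0.48, 0.00; O6-H6 0.81, 0.23, 0.07; C9-O2 0.96, 0.18, 0.01.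

C9-O2 is the bond from the terminal methylene to its hydroxyl oxygen, and O6-C4 is the bond that makes the secondary oxygen part of the three-membered ring; among the bonds that form or break the one furthest along at the transition state is C9-O2, which breaks, at 82% of its change in bond order; the one least far along is O6-C4, which forms, at 24%.

A synchronicity of 1 would mean that the bonds that form or break (C9-H4, O6-C4, O2-H6, C4-H4, O6-H6 and C9-O2) have all gone through the same share of their change in bond order at the transition state; it is 0.79.

The Wiberg orders of an atom's own changing bonds, summed at the reactant end of the path, then at the transition state, then at the product end: O2 (O2-H6 and C9-O2): 1.03, 0.84, 0.82, with a value at the transition state that is neither its lowest nor its highest by as much as 0.10; C4 (O6-C4 and C4-H4): 0.98, 0.72, 0.91, with its lowest value at the transition state.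

With the reacting atoms of both hydroxyl groups and the two chain carbons joined in a ring of six atoms at the transition state, we let the computed climb speak for itself: the calculation gives a barrier of 86.2 kcal/mol in electronic energy above the minimum at the reactant end of the path at ωB97M-V/def2-TZVP//B3LYP-D3(BJ)/def2-SVP in the gas phase.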